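`O=[C:7]=[C:8](Cl)Cl.CC(C)(C)[C:6]#[CH:4]>>CC(C)(C)[C:6]1=[CH:4][C:8](Cl)(Cl)[C:7]1=O`

`O=[C:7]=[C:8](Cl)Cl.Cl[C:6]#[CH:4]>>O=[C:7]1[C:8](Cl)(Cl)[CH:4]=[C:6]1Cl`

The two reactions drawn here belong to one class: read from left to right, each is a [2+2] cycloaddition of a ketene with an alkyne to a cyclobutenone.

The ketene is the same in both reactions: dichloroketene, whose central carbon C7 is double-bonded to oxygen and to C8, and whose C8 carries two chlorine atoms. The partner is in each case a terminal alkyne with a triple bond between C6 and C4, and C4 bears a hydrogen atom. In the tert-butyl member this alkyne is tert-butylacetylene; in the chloro member it is chloroacetylene. The bond changes are common to both members. Two bonds form, C8-C4 and C7-C6, and no bond breaks as drawn. C8-C7 drops to a single bond, and the triple bond C6-C4 becomes a double bond. The one group that is changed stands on C6: a tert-butyl group in the tert-butyl member, a chlorine atom in the chloro member. C6 gains a bond in the reaction, so the varied group stands directly on a reacting atom. Each product is a four-membered ring, a cyclobutenone. Its ring runs through C7, C8, C4 and C6, with the carbonyl oxygen on C7, two chlorine atoms on C8 and a double bond between C4 and C6, which still bears the varied group.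

At 1.0 kcal/mol or less a gap counts as too close to call; a barrier means, for both members, the height above the separated molecules; every barrier below is an electronic energy at B3LYP-D3(BJ)/def2-SVP; both media use one set of geometries, optimised in the gas phase.

In the gas phase, the tert-butyl member has a barrier of 9.6 kcal/mol and the chloro member one of 16.8 kcal/mol; between the two lies a gap of 7.2 kcal/mol, the tert-butyl member being the lower.

In a conductor-like polarizable continuum model of toluene the calculation gives 8.1 kcal/mol for the tert-butyl member and 15.6 kcal/mol for the chloro member, a gap of 7.5 kcal/mol with the tert-butyl member as the lower.

The change from the gas phase to the conductor-like model of toluene moves the tert-butyl member's barrier by -1.5 kcal/mol and the chloro member's by -1.2 kcal/mol: the gap (the chloro member's barrier less the tert-butyl member's) goes from +7.2 kcal/mol to +7.5 kcal/mol and so moves by 0.3 kcal/mol.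

For the 71 pairs counted in this class, which 65 reactions make up, the sizes of the moves have these medians: 0.8 kcal/mol for a barrier, 0.3 kcal/mol for a gap; for eight of ten gaps the move is 0.8 kcal/mol or less; of the 60 pairs with a called gap in the gas phase the order is the same in the conductor-like model of toluene for 58, the other way round for none and too close to call for 2; this pair is one of those counted.

Turning to a further pair of the class, the gap in the conductor-like model of toluene is usually found within 0.8 kcal/mol of the gap in the gas phase; a barrier by itself moves by 0.8 kcal/mol in the median, at least twice as far as a gap (0.3 kcal/mol); the 0.8 kcal/mol comes from the spread of the gaps' moves and says nothing of the error of the continuum model.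

For this pair the gap's move is 0.3 kcal/mol: within the 0.8 kcal/mol that covers eight cases of ten; the order of the two holds, with the tert-butyl member the lower in the gas phase as in the conductor-like model of toluene.

How often such an estimate holds was counted on some computed cases of the class; for further cases it may hold less often.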